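The bonds to settle stand in the drawing itself, `CCC[C:4]1=[C:2](OC)[C@H:9]2CC[C@@H:8]1[C:3]2=[O:1]>>CCC[C:4]1=[CH:8]CC[CH:9]=[C:2]1OC.[C-:3]#[O+:1]`: C9-C3 and C8-C3 break, and the drawing has no bond that forms between atoms hitherto apart. What else has to change? C3 bridges C8 and C9 in the reactant, and it leaves with O1 as a molecule of its own. C2-C4 drops to a single bond. C9-C2 rises to a double bond, and C4-C8 rises to a double bond. C3-O1 goes from the double bond of the ketone to the triple bond of the small product. The propyl chain stays on C4 and the methoxy group stays on C2. The ring left behind has six members.

The step drawn here, read from left to right, is a cheletropic loss of carbon monoxide from a cyclic ketone to a diene.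

What has to be known next? How high is the saddle point between these two ends, and does that height have a single value? Which kind of energy is meant, and from which point is it counted? A figure quoted without its kind of energy and its zero gives a reader nothing to check, so the convention comes ahead of the figure.

The setting, unless another is named: electronic energy, ωB97M-V/def2-TZVP//B3LYP-D3(BJ)/def2-SVP, the gas phase, with a barrier measured from the reactant at its lowest located minimum. The step has a barrier that comes to 37.7 kcal/mol above the reactant at its lowest located minimum, in electronic energy at ωB97M-V/def2-TZVP//B3LYP-D3(BJ)/def2-SVP in the gas phase.

That figure is a bare electronic energy, and a sceptic asks what it leaves out. Zero-point energy is the vibrational energy that a molecule keeps even in its lowest state. With that term included, the step has a barrier that comes to 35.3 kcal/mol above the reactant at its lowest located minimum, in electronic energy with zero-point energy at ωB97M-V/def2-TZVP//B3LYP-D3(BJ)/def2-SVP in the gas phase.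

Each further kind of energy is a new question about the same saddle point. What does enthalpy say? The step has a barrier that comes to 35.7 kcal/mol above the reactant at its lowest located minimum, in enthalpy at ωB97M-V/def2-TZVP//B3LYP-D3(BJ)/def2-SVP in the gas phase. And free energy? Here the step has a barrier that comes to 35.2 kcal/mol above the reactant at its lowest located minimum, in free energy (harmonic, 1 atm) at ωB97M-V/def2-TZVP//B3LYP-D3(BJ)/def2-SVP in the gas phase.

The harmonic treatment of the low modes is itself a choice, so what happens when it is replaced? With low modes after Grimme, the step has a barrier that comes to 35.1 kcal/mol above the reactant at its lowest located minimum, in free energy (low modes after Grimme, 1 atm) at ωB97M-V/def2-TZVP//B3LYP-D3(BJ)/def2-SVP in the gas phase.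

The standard state is a choice too. Change it and ask again. The harmonic treatment now stands at a barrier that comes to 35.2 kcal/mol above the reactant at its lowest located minimum, in free energy (harmonic, 1 M) at ωB97M-V/def2-TZVP//B3LYP-D3(BJ)/def2-SVP in the gas phase. With low modes after Grimme, the entry is a barrier that comes to 35.1 kcal/mol above the reactant at its lowest located minimum, in free energy (low modes after Grimme, 1 M) at ωB97M-V/def2-TZVP//B3LYP-D3(BJ)/def2-SVP in the gas phase.

One question remains: from where is all this counted? The reactant here is a single molecule, so there are no two partners and no complex to weigh against them. The minimum at the reactant end of the path is a starting point of its own. Counted from there, the step has a barrier that comes to 36.9 kcal/mol above the minimum at the reactant end of the path, in electronic energy at ωB97M-V/def2-TZVP//B3LYP-D3(BJ)/def2-SVP in the gas phase.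

Where does the step lead? The path closes with a reaction energy that comes to 3.6 kcal/mol between the minima at the two ends of the path, in electronic energy at B3LYP-D3(BJ)/def2-SVP in the gas phase. It also carries a reaction energy that comes to 1.9 kcal/mol between the minima at the two ends of the path, in electronic energy at ωB97M-V/def2-TZVP//B3LYP-D3(BJ)/def2-SVP in the gas phase.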